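I read the drawing before anything else. The reaction is `COc1ccc([C:9]#[N+:8][O-:3])cc1.FC(F)(F)[C:2]#[CH:5]>>COc1ccc(-[c:9]2[n:8][o:3][cH:5][c:2]2C(F)(F)F)cc1`. C9 carries the aryl ring. N8 sits next to it with the formal positive charge, and O3 ends the chain with the formal negative one. On the other partner, C2 bears the trifluoromethyl group and C5 bears a hydrogen. Both C9-N8 and C2-C5 are drawn as triple bonds. Two bonds form: C9-C2 and O3-C5. The reacting atoms close a ring of five atoms.

Now the one change. One member starts from `COc1ccc([C:9]#[N+:8][O-:3])cc1` and the other from `O=[N+]([O-])c1ccc([C:9]#[N+:8][O-:3])cc1`. The alkyne `C#CC(F)(F)F` stays the same in both. The methoxy or nitro group stands at the para position of the ring. That ring is attached to C9, a reacting atom, and the varied group itself touches no reacting atom.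

What would one expect from these structures? The forecaster reasoned that the trifluoromethyl group would leave the alkyne electron-poor. It expected the main interaction to run from the filled orbital of the nitrile oxide to the empty orbital of the alkyne. A para methoxy group should raise that filled orbital and should make the dipole a better donor. A para nitro group should lower it and should make the dipole a weaker donor. The forecaster concluded that the methoxy member would have the lower barrier. It reasoned that only conjugation through the ring would carry the effect to C9, and it guessed a size for the gap.

I turn to the energies. Here the level is ωB97M-V/def2-TZVP//B3LYP-D3(BJ)/def2-SVP in the gas phase, energies are told in electronic energy and a barrier is measured from the separated molecules, save where something else is named. On the ordering of the two members, the blind forecast that the 4-methoxyphenyl member would have the lower barrier holds: the barrier in electronic energy above the separated molecules at ωB97M-V/def2-TZVP//B3LYP-D3(BJ)/def2-SVP in the gas phase for the 4-methoxyphenyl member, 10.2 kcal/mol, is lower than that for the 4-nitrophenyl member, 11.4 kcal/mol. The blind forecast of 1.2 kcal/mol for the gap by which the 4-methoxyphenyl member would lie below the other, both barriers taken in electronic energy above the separated molecules at ωB97M-V/def2-TZVP//B3LYP-D3(BJ)/def2-SVP in the gas phase, came out exactly right, which counts as a hit. Taking the two barriers once more as a single difference, the barrier in electronic energy above the separated molecules at ωB97M-V/def2-TZVP//B3LYP-D3(BJ)/def2-SVP in the gas phase of the 4-nitrophenyl member lies 1.2 kcal/mol above that of the 4-methoxyphenyl member.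

Next I look inside each transition state. By bond order is meant the Wiberg bond order in the IAO basis, at B3LYP-D3(BJ)/def2-SVP. The varied group hangs on the ring at C9. The bond to ask about next is C9-C2, and then O3-C5. I set the two members side by side on both bonds. The two members are about the same in the C9-C2 distance, the O3-C5 distance, the share of its change in bond order that C9-C2 has made and the share of its change in bond order that O3-C5 has made, all at the transition state. Now I take each member alone and compare its two new bonds. At the transition state of the 4-methoxyphenyl member, O3-C5 and C9-C2 are about equally far along. At the transition state of the 4-nitrophenyl member, C9-C2 and O3-C5 are about equally far along. And where on the path does the saddle point stand? The transition state is early in both members.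

Where does the step end? The reaction energy in electronic energy between the separate, relaxed molecules of the two sides at ωB97M-V/def2-TZVP//B3LYP-D3(BJ)/def2-SVP in the gas phase for the 4-methoxyphenyl member, -88.4 kcal/mol, and that for the 4-nitrophenyl member, -89.4 kcal/mol, are about the same.

One more pair of barriers remains. The barrier in electronic energy above the separated molecules at B3LYP-D3(BJ)/def2-SVP in the gas phase for the 4-methoxyphenyl member, 6.3 kcal/mol, is lower than that for the 4-nitrophenyl member, 7.5 kcal/mol.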